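The imine `C[C:3](C)=[N:9]c1ccccc1F` has two methyl groups on C3 and a 2-fluorophenyl ring on N9, and `[BH3-:4][NH3+:8]` carries H4 on B4 and H8 on N8. The second member replaces the ring with a (methoxycarbonyl)methyl group, as in `COC(=O)C[N:9]=[C:3](C)C`.

The 2-fluorophenyl member runs as `[BH3-:4][NH3+:8].C[C:3](C)=[N:9]c1ccccc1F>>[BH2:4][NH2:8].C[CH:3](C)[NH:9]c1ccccc1F`. H8-N9 and H4-C3 form while H8-N8 and B4-H4 break, and the other member changes the same four bonds. The group that varies stands directly on N9, an atom that takes on a new bond. C3 is its neighbour and has the same two methyl groups in both members.

What should the ring do? The forecaster reasoned that the aryl ring would conjugate with the imine double bond and make C3 more willing to accept H4. It reasoned that the ortho fluorine would pull further electron density off N9 and leave C3 still more electrophilic. The forecaster thought that N9 would become a poorer proton acceptor, but that hydride transfer would lead and the proton would follow. The forecaster expected the (methoxycarbonyl)methyl group to leave N9 more alkyl-like and C3 less activated toward hydride. The forecaster expected the 2-fluorophenyl member to have the lower barrier, and it guessed a size for the gap.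

Energies are given in electronic energy at ωB97M-V/def2-TZVP//B3LYP-D3(BJ)/def2-SVP in the gas phase, unless something else is named, and a barrier is counted from the separated molecules. The blind forecast that the 2-fluorophenyl member would have the lower barrier does not hold: the barrier in electronic energy above the separated molecules at ωB97M-V/def2-TZVP//B3LYP-D3(BJ)/def2-SVP in the gas phase for the (methoxycarbonyl)methyl member, 10.8 kcal/mol, is lower than that for the 2-fluorophenyl member, 13.3 kcal/mol. The size of the gap comes next. The blind forecast of 2.0 kcal/mol for the gap by which the 2-fluorophenyl member would lie below the other, both barriers taken in electronic energy above the separated molecules at ωB97M-V/def2-TZVP//B3LYP-D3(BJ)/def2-SVP in the gas phase, came out 4.5 kcal/mol too large.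

How far apart do the two barriers stand? The barrier in electronic energy above the separated molecules at ωB97M-V/def2-TZVP//B3LYP-D3(BJ)/def2-SVP in the gas phase of the 2-fluorophenyl member lies 2.5 kcal/mol above that of the (methoxycarbonyl)methyl member.

What happens at the atom that carries the change? By bond order is meant the Wiberg bond order in the IAO basis, at B3LYP-D3(BJ)/def2-SVP. The group stands on N9. The next bond to ask about is H8-N9. The share of its change in bond order that H8-N9 has made at the transition state of the (methoxycarbonyl)methyl member, 43%, is larger than that at the transition state of the 2-fluorophenyl member, 37%. The same hydrogen is leaving N8. The share of its change in bond order that H8-N8 has made at the transition state of the (methoxycarbonyl)methyl member, 43%, is larger than that at the transition state of the 2-fluorophenyl member, 36%. For H8 within each member, at the transition state of the (methoxycarbonyl)methyl member, H8-N8 and H8-N9 are about equally far along, and at the transition state of the 2-fluorophenyl member, H8-N9 and H8-N8 are about equally far along.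

What about the other hydrogen, H4, on its way from B4 to C3? The share of its change in bond order that H4-C3 has made at the transition state of the 2-fluorophenyl member, 40%, is larger than that at the transition state of the (methoxycarbonyl)methyl member, 33%. On the boron side, the share of its change in bond order that B4-H4 has made at the transition state of the (methoxycarbonyl)methyl member, 36%, is smaller than that at the transition state of the 2-fluorophenyl member, 44%. For H4 within each member, B4-H4 and H4-C3 are about equally far along at the transition state of the (methoxycarbonyl)methyl member, and at the transition state of the 2-fluorophenyl member, B4-H4 and H4-C3 are about equally far along. Across the two hydrogens, H4-C3 and H8-N9 are about equally far along at the transition state of the 2-fluorophenyl member, and H4-C3 and H8-N8 are about equally far along at the transition state of the 2-fluorophenyl member.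

Where on the path does the saddle point stand? The transition state is early in both members.

How evenly do the four bonds change? The two members are about the same in the mean share of their change in bond order that the four forming and breaking bonds have made and the synchronicity, all at the transition state.

Where does the step end? The reaction energy in electronic energy between the separate, relaxed molecules of the two sides at ωB97M-V/def2-TZVP//B3LYP-D3(BJ)/def2-SVP in the gas phase for the (methoxycarbonyl)methyl member, -28.7 kcal/mol, and that for the 2-fluorophenyl member, -28.8 kcal/mol, are about the same.

One comparison remains. The barrier in electronic energy above the separated molecules at B3LYP-D3(BJ)/def2-SVP in the gas phase for the 2-fluorophenyl member, 4.8 kcal/mol, is higher than that for the (methoxycarbonyl)methyl member, 1.7 kcal/mol.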